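`C[C:4]1=[CH:6][CH2:8][S:2](=O)(=O)[CH2:10][CH:7]=[C:3]1C(=O)C(F)(F)F`

Which bonds have to be made and broken, and what becomes of C8-S2 and C10-S2? Here is the reaction as drawn: `C[C:4]1=[CH:6][CH2:8][S:2](=O)(=O)[CH2:10][CH:7]=[C:3]1C(=O)C(F)(F)F>>C/[C:4]([CH:6]=[CH2:8])=[C:3](\C(=O)C(F)(F)F)[CH:7]=[CH2:10].O=[S:2]=O`. The step drawn here, read from left to right, is a cheletropic loss of sulfur dioxide from a 2,7-dihydrothiepine 1,1-dioxide to a hexa-1,3,5-triene whose middle double bond is cis along the chain. In the triene that forms, the chain runs cis through the middle double bond, so the two other groups on that bond, one of them a methyl group, stand cis to each other; whether the bond is labelled E or Z depends only on the priority ranks of its groups.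

Start with the reactant, `C[C:4]1=[CH:6][CH2:8][S:2](=O)(=O)[CH2:10][CH:7]=[C:3]1C(=O)C(F)(F)F`. Its ring has seven atoms: S2, C8, C6, C4, C3, C7 and C10. S2 carries two oxygen atoms and stands between the methylene carbons C8 and C10. C6 and C4 are joined by a double bond in the ring, C3 and C7 by another, and the single bond C4-C3 lies between those two.

What leaves? S2 with its two oxygen atoms, as `O=[S:2]=O`: C8-S2 breaks and C10-S2 breaks. No bond forms between atoms that were apart in the reactant. What changes among the carbon atoms, then? C8-C6 rises to a double bond, C7-C10 rises to a double bond and C4-C3 rises to a double bond, while C6-C4 drops to a single bond and C3-C7 drops to a single bond.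

The product `[CH2:8]=[CH:6]/[C:4](C)=[C:3](\[CH:7]=[CH2:10])C(=O)C(F)(F)F` is an open chain, and C8 and C10 are its two methylene ends. What sits at the reacting atoms? C6 and C7 each bear one hydrogen atom, C4 bears a methyl group, and C3 bears a ketone carbonyl group that is bonded to a trifluoromethyl group.

Every barrier here is an electronic energy at B3LYP-D3(BJ)/def2-SVP; a barrier is counted from the reactant at its lowest located minimum; every structure stays as optimised in the gas phase; a solvent model changes the energy alone. The barrier of this step is 22.5 kcal/mol in the gas phase, 23.3 kcal/mol in a conductor-like polarizable continuum model of toluene: a change of +0.8 kcal/mol. Across the 137 steps counted in this class, the barrier shifts by a median of +0.6 kcal/mol, in eight of ten steps by +0.1 kcal/mol to +0.8 kcal/mol; this step, itself counted, lies at the upper edge of that span. For a further step that belongs to this class, to get the barrier in the conductor-like model of toluene, add 0.6 kcal/mol to the one in the gas phase, plus or minus 0.5 kcal/mol, the span's greatest distance from the median; such a margin leaves the continuum model's own error aside; more than half of the median shift is margin here (0.5 kcal/mol of 0.6 kcal/mol): the direction carries to a further step, the size much less so. Carried out on this step, the rule gives 22.5 kcal/mol plus 0.6 kcal/mol, that is 23.1 kcal/mol, and the calculation in the conductor-like model of toluene has 23.3 kcal/mol; the two lie 0.2 kcal/mol apart, inside the margin; had nothing been added, 0.8 kcal/mol would lie between the two. This step's gas-phase barrier is better taken from ωB97M-V/def2-TZVP, which on the same geometries gives 39.5 kcal/mol.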